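`[CH:6]#[N+:9][S-:1].CO[C:3]1=[CH:8]CCCC1=O`

What happens to the barrier when the hydrogen on C6 of `C#[N+][S-]` is swapped for a difluoromethyl group, giving `FC(F)C#[N+][S-]`? Nothing else changes: both members meet the same ketone, `CO[C:3]1=[CH:8]CCCC1=O`, which carries a methoxy group on C3 and a hydrogen on C8. The difluoromethyl case written out is `FC(F)[C:6]#[N+:9][S-:1].CO[C:3]1=[CH:8]CCCC1=O>>CO[C@@:3]12C(=O)CCC[C@@H:8]1[C:6](C(F)F)=[N:9][S:1]2`. C6-C8 and S1-C3 are the new bonds, C8-C3 drops to a single bond, and C6-N9 drops from a triple to a double bond. A new ring closes through C3, C8, C6, N9 and S1. C6 keeps the varied group and also takes on C8, so the change sits directly on an atom that gains a bond.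

Open questions for these notes: how high is the barrier in each member? Does the group alter how far C6-C8 has come at the transition state, set against S1-C3? Does the charge on C6 differ? Where does each step end?

Energies are given in electronic energy at ωB97M-V/def2-TZVP//B3LYP-D3(BJ)/def2-SVP in the gas phase, unless something else is named, and a barrier is counted from the separated molecules. In the calculation, from the hydrogen member to the difluoromethyl member the barrier in electronic energy above the separated molecules at ωB97M-V/def2-TZVP//B3LYP-D3(BJ)/def2-SVP in the gas phase goes down by 6.1 kcal/mol, from 7.9 kcal/mol to 1.8 kcal/mol.

Now the two transition states. Bond orders are Wiberg bond orders in the IAO basis and charges are IAO charges, at B3LYP-D3(BJ)/def2-SVP. The group stands on C6. The bond to look at next is C6-C8, with S1-C3 beside it. Which of the two has come further in the hydrogen member? Here at the transition state of the hydrogen member, C6-C8 is further along than S1-C3. And how far have the new bonds come in each member? The optimised structures give this comparison: the mean share of their change in bond order that the two forming bonds have made at the transition state of the hydrogen member, 20%, is larger than that at the transition state of the difluoromethyl member, 14%, and the transition state is early in both members.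

Back to the carbon that carries the group. Computed, the charge on C6 at the transition state of the hydrogen member, -0.04 e, is more negative than that at the transition state of the difluoromethyl member, 0.05 e. At the sulfur end of the same molecule, the hydrogen member has -0.03 e on S1 at the transition state of the hydrogen member, and the difluoromethyl member has -0.01 e on S1 at the transition state of the difluoromethyl member. As for the two ring carbons of the ketone and the evenness of the bond changes, the two members are about the same in the charge on C8, the charge on C3 and the synchronicity, all at the transition state.

Where does the step end? By the calculation, the reaction energy in electronic energy between the separate, relaxed molecules of the two sides at ωB97M-V/def2-TZVP//B3LYP-D3(BJ)/def2-SVP in the gas phase for the hydrogen member, -48.2 kcal/mol, is higher than that for the difluoromethyl member, -55.3 kcal/mol.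

Back to the barriers once more, to set beside the first pair: in the calculation, the barrier in electronic energy above the separated molecules at B3LYP-D3(BJ)/def2-SVP in the gas phase for the hydrogen member, 0.4 kcal/mol, is higher than that for the difluoromethyl member, -6.3 kcal/mol.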